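`CC(C)/[CH:1]=[S+:4]/[O-:9].FC(F)(F)[C:2]#[CH:8]>>CC(C)[C@H:1]1[S:4][O:9][CH:8]=[C:2]1C(F)(F)F`

`Brc1ccc(/[CH:1]=[S+:4]/[O-:9])cc1.FC(F)(F)[C:2]#[CH:8]>>FC(F)(F)[C:2]1=[CH:8][O:9][S:4][C@@H:1]1c1ccc(Br)cc1`

Taken from left to right as drawn, the one reaction is a 1,3-dipolar cycloaddition of a sulfine (a thiocarbonyl oxide) to an alkyne and so is the other.

The two structures differ at one place: the group on C1, which is an isopropyl group in the isopropyl member and a 4-bromophenyl group in the 4-bromophenyl member. The left-hand side of each reaction holds two molecules. In the sulfine, C1 carries one hydrogen and is double-bonded to S4; S4 bears a formal positive charge and is singly bonded to O9, which bears a formal negative charge. In the alkyne, the same in both members, C2 and C8 are joined by a triple bond, with the trifluoromethyl group on C2 and a hydrogen on C8. The right-hand side of each reaction holds one molecule, a five-membered ring of C1, C2, C8, O9 and S4, and it carries no formal charges. Two bonds form, C1-C2 and O9-C8. C1-S4 drops to a single bond, and C2-C8 is drawn as a double bond on the right-hand side. As drawn, no bond is gone.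

The changed group sits directly on C1, an atom whose bonds change, on both sides of both reactions. In the isopropyl member, C1 is attached to the central carbon of the group, which bears two methyl groups. In the 4-bromophenyl member, C1 is attached to a ring carbon, and the bromine stands on the ring position opposite that carbon.

Only the level changes; the reaction energies stay electronic and in the gas phase; one definition serves both members: right-hand side less left-hand side, taken between the separate, relaxed molecules of the two sides; which member has the lower, that is the more negative, reaction energy is said only for differences above 1.0 kcal/mol; structures are not part of the comparison: reactants and products are those optimised at B3LYP-D3(BJ)/def2-SVP for both levels.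

The isopropyl member's reaction energy at B3LYP-D3(BJ)/def2-SVP amounts to -75.5 kcal/mol, the 4-bromophenyl member's to -70.1 kcal/mol; the isopropyl member's reaction energy is the lower of the two, by 5.4 kcal/mol.

For the reaction energy at ωB97M-V/def2-TZVP the calculation returns -61.2 kcal/mol for the isopropyl member and -59.5 kcal/mol for the 4-bromophenyl member; the difference comes to 1.7 kcal/mol, and the lower value belongs to the isopropyl member.

Subtracting the isopropyl member's reaction energy from the 4-bromophenyl member's gives the energy of a formal exchange: the 4-bromophenyl member's reaction forwards, the isopropyl member's backwards.

As the level changes, the isopropyl member's reaction energy shifts by +14.3 kcal/mol, the 4-bromophenyl member's by +10.6 kcal/mol; the difference reads +5.4 kcal/mol at B3LYP-D3(BJ)/def2-SVP and +1.7 kcal/mol at ωB97M-V/def2-TZVP and so changes by 3.7 kcal/mol.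

In this class, where 566 pairs of 461 reactions are counted, one reaction energy shifts by 11.6 kcal/mol and a pair's difference by 0.6 kcal/mol (median sizes); in eight pairs out of ten the difference changes by 1.8 kcal/mol at most; of 435 pairs with a lower member at B3LYP-D3(BJ)/def2-SVP, that member is still the lower at ωB97M-V/def2-TZVP in 374, the other one in none, and the call is too close in 61; that count includes this pair.

Looking ahead to the next pair of this class, take the difference at ωB97M-V/def2-TZVP to be its value at B3LYP-D3(BJ)/def2-SVP: within 1.8 kcal/mol of that value eight times out of ten; in 374 of the 435 ranked pairs the lower member stays the same; for a single reaction energy the median shift is 11.6 kcal/mol, two times the difference's 0.6 kcal/mol or more; the counts compare one setting with the other and give no verdict on either level.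

This pair: a change of 3.7 kcal/mol in the difference, outside the 1.8 kcal/mol that covers eight pairs in ten; and the isopropyl member keeps the lower reaction energy from B3LYP-D3(BJ)/def2-SVP to ωB97M-V/def2-TZVP.

How often such an estimate holds was counted on some computed cases of the class; for further cases it may hold less often.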